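`[CH2:2]=[N+:1]=[N-:5].CCS(=O)(=O)[C:6]#[N:4]`

Question: which bonds does this step make, which does it change, and what stands at its reacting atoms? The ring of atoms in which the bonds change runs through C2, N1, N5, N4 and C6 in the step `[CH2:2]=[N+:1]=[N-:5].CCS(=O)(=O)[C:6]#[N:4]>>CCS(=O)(=O)[C:6]1=[N:4][N:5]=[N:1][CH2:2]1`. The step drawn here, read from left to right, is a 1,3-dipolar cycloaddition of a diazo compound to a cyano group.

On the left stand two molecules. The diazo compound `[CH2:2]=[N+:1]=[N-:5]` is diazomethane, a chain of three heavy atoms: the methylene carbon C2, the middle nitrogen N1 with a formal positive charge, and the end nitrogen N5 with a formal negative charge. The second molecule, `CCS(=O)(=O)[C:6]#[N:4]`, is ethanesulfonyl cyanide, whose cyano group has its carbon C6 and its nitrogen N4 joined by a triple bond. On the right stands one molecule, `CCS(=O)(=O)C1=NN=NC1`, a neutral five-membered ring of two carbons and three nitrogens, with no formal charges left.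

Two bonds form, each between an end of the diazo chain and an end of the cyano group. C2 binds to C6 in the new bond C2-C6, and N5 binds to N4 in the new bond N5-N4. C2-N1 drops to a single bond. C6-N4 drops to a double bond. No bond breaks outright in the drawing. The ethylsulfonyl group stands on C6, a ring carbon on the right. C2 carries two hydrogens and is the ring's methylene group. N1 and N5 carry no substituent.

The class is one in which two molecules become one; a reaction energy here is the product side's energy less the reactant side's, taken between the separate, relaxed molecules of the two sides; a single level serves throughout, B3LYP-D3(BJ)/def2-SVP in the gas phase, for geometries and harmonic frequencies too. The electronic reaction energy of this step, -22.9 kcal/mol, becomes -18.5 kcal/mol with zero-point energy: the correction amounts to +4.4 kcal/mol. Every vibration keeps some energy even at absolute zero, its zero-point energy; where two molecules join, part of their translation and rotation turns into new vibrations, which add to the product side's zero-point energy. Whatever the class, over 22,029 computed steps in which two molecules become one, the largest with 28 non-hydrogen atoms, +4.5 kcal/mol is the median correction, and from +3.4 kcal/mol to +5.6 kcal/mol lie four in five; so a step of no known class is estimated by its electronic reaction energy plus 4.5 kcal/mol, with 1.1 kcal/mol as the margin. That margin comes from the classes counted, most of them cycloadditions, and holds less often outside them. Counting this class alone, 63 steps give a median correction of +4.0 kcal/mol, four in five between +3.2 kcal/mol and +4.6 kcal/mol; this step's own correction lies inside that range. With the class known, add 4.0 kcal/mol to a further step's electronic reaction energy to get the one with zero-point energy, with a margin of 0.8 kcal/mol (how far that range reaches from its median); the two margins come from how far the corrections scatter; the error of the level itself is in neither. For this step the coarser estimate is -18.4 kcal/mol, the computed value -18.5 kcal/mol: 0.1 kcal/mol away, inside the coarser rule's margin of 1.1 kcal/mol. With the class known, -22.9 kcal/mol plus 4.0 kcal/mol comes to -18.9 kcal/mol, which leaves 0.4 kcal/mol to the computed -18.5 kcal/mol, inside the class's margin of 0.8 kcal/mol; of the two the rule by the count of molecules lands nearer.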